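`C/[CH:1]=[CH:6]\[CH2:9][O:2][C:5](C(F)(F)F)=[NH:8]`

The ring in which the bonds change runs N8, C1, C6, C9, O2, C5 and back to N8, six atoms in all, in this rearrangement: `C/[CH:1]=[CH:6]\[CH2:9][O:2][C:5](C(F)(F)F)=[NH:8]>>C[C@@H:1]([CH:6]=[CH2:9])[NH:8][C:5](C(F)(F)F)=[O:2]`. The starting material is an allyl trifluoroacetimidate. Its allyl part runs from the methylene carbon C9, which carries O2, through C6 to C1, and a double bond joins C6 and C1. C1 bears a methyl group and one hydrogen, and the double bond is drawn cis, with that methyl group and C9 on the same side. O2 leads on to C5, which carries the trifluoromethyl group and is double-bonded to N8, and N8 carries one hydrogen. In the one step drawn, N8-C1 forms and O2-C9 breaks. C5-O2 rises to a double bond and N8-C5 drops to a single bond; C9-C6 rises to a double bond and C6-C1 drops to a single bond. The product is a secondary amide, and C1 is now a stereocentre bearing nitrogen, the methyl group, one hydrogen and a vinyl group. Of this reaction's class 33 reactions are computed by us and summarised on a card (the numbers of one class's reactions, counted together); each is, as drawn, a [3,3]-sigmatropic rearrangement of an allylic imidate to an amide (the Overman type); without exception they start from an allyl trifluoroacetimidate with a group on the middle carbon, or an (E) or (Z) group on the far end carbon of the allyl part, or an allyl trichloroacetimidate with an (E) group on the far end carbon of the allyl part; the card takes, of each reaction, the path that passes through a chair-shaped saddle point. All energies here are electronic, at ωB97M-V/def2-TZVP//B3LYP-D3(BJ)/def2-SVP in the gas phase, and a barrier is measured from the minimum at the reactant end of the path. With 34.1 kcal/mol as their median, eight of ten of the card's barriers fall between 27.9 kcal/mol and 38.6 kcal/mol. For a member left out, the estimate by the others' median lies 3.8 kcal/mol from its calculated barrier on the mean; it comes within two kcal/mol for 33% of the members. The card's estimate for this reaction, made without it, comes to 33.8 kcal/mol. This reaction's own calculation finds a barrier of 37.0 kcal/mol. The range of eight in ten of the card's barriers has this one inside it. At 3.2 kcal/mol too low, the estimate's miss is smaller than the card's mean error of 3.8 kcal/mol. At the saddle point, the card has N8-C1 between 2.18 Å and 2.26 Å in eight of ten reactions and estimates 2.22 Å; calculated: 2.25 Å; the card has O2-C9 between 1.96 Å and 2.05 Å in eight of ten reactions and estimates 2.01 Å; calculated: 2.01 Å.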